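`C[C:9](C)=[O+:2][O-:7].FC(F)(F)c1cccc(C[SH:3])c1`

Two methyl groups sit on C9, the carbon of the carbonyl oxide, and a methylene group stands between S3 of the thiol and a benzene ring, which carries a trifluoromethyl group meta to that methylene. The step as drawn is `C[C:9](C)=[O+:2][O-:7].FC(F)(F)c1cccc(C[SH:3])c1>>C[C:9](C)([O:2][OH:7])[S:3]Cc1cccc(C(F)(F)F)c1`. The step drawn here, read from left to right, is an addition of the S-H bond of a single thiol molecule across a carbonyl oxide, computed in the gas phase. The left side holds two separate molecules. In the carbonyl oxide, C9 is doubly bonded to O2, which carries a formal positive charge, and the terminal oxygen O7 carries a formal negative charge. C9 bears no hydrogen. In the thiol, H3 is the one hydrogen on sulfur, bonded to S3. The right side holds one uncharged molecule, in which the two reactants are joined at C9. Two bonds are new on the product side. C9-S3 forms between the carbon of the carbonyl oxide and the sulfur of the thiol, and O7-H3 forms at the terminal oxygen, giving a hydroperoxide group. One bond is gone: S3-H3 breaks. C9-O2 drops to a single bond, and O2 and O7 bear no formal charge on the product side. C9, bonded to three atoms on the left, is bonded to four on the right, with sulfur and oxygen on the same carbon. H3 stands on the right two atoms away from O2's neighbour C9, at the end of the oxygen pair, while S3 is bonded directly to C9. Throughout this class two molecules become one; the level is B3LYP-D3(BJ)/def2-SVP in the gas phase, for geometries and harmonic frequencies too; both reaction energies are taken between the separate, relaxed molecules of the two sides, the reactant side's energy being taken off the product side's; each species counts as an ideal gas at 1 atm, 298.15 K; what is called the entropy term is minus the temperature times the change of entropy: plus where entropy is lost, minus where it is gained. In electronic energy the reaction energy is -42.9 kcal/mol, in free energy -25.1 kcal/mol: this step's correction comes to +17.8 kcal/mol. +14.1 kcal/mol is the entropy term by itself: two freely moving molecules have become one, which trades translation and rotation for vibration; the remaining +3.7 kcal/mol of the correction comes from zero-point energy and thermal enthalpy. Whatever the class, over 30,148 computed steps in which two molecules become one, the largest with 28 non-hydrogen atoms, +18.1 kcal/mol is the median correction, and from +16.0 kcal/mol to +19.8 kcal/mol lie four in five; for a similar step of a class not counted here the rule by the count of molecules says: add 18.1 kcal/mol to its electronic reaction energy; margin 2.1 kcal/mol. That count is mostly of cycloadditions, though, and a whole class of any kind can lie outside its margin, often at about 15 kcal/mol. Narrowed to this class (92 counted steps) the median correction is +17.8 kcal/mol and four in five fall between +17.0 kcal/mol and +19.1 kcal/mol; the step told here stands inside that range. Knowing the class sharpens the estimate: add 17.8 kcal/mol to the electronic reaction energy of a further step to reach the one in free energy, margin 1.3 kcal/mol (how far that range reaches from its median: at least four in five of the counted steps stay within that margin); what the margin covers is the correction's spread, not the error of a reaction energy. For this step the count of molecules alone leads to -24.8 kcal/mol, the calculation to -25.1 kcal/mol: a gap of 0.3 kcal/mol, inside the count's margin of 2.1 kcal/mol. The class's rule on this step: -42.9 kcal/mol plus 17.8 kcal/mol gives -25.1 kcal/mol, which is the computed value to the tenth; here the class's rule comes nearer.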